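`C1CC1[C@@H:9]1[O:6][CH2:2][CH2:3]1`

How high is the barrier for splitting a four-membered cyclic ether into ethylene and an aldehyde, and what goes along with that barrier when the group on C9 is varied?

Each reactant is drawn as a ring of four atoms. C9 is bonded to O6 and to C3, and C2 links O6 to C3. C2 and C3 are plain methylene carbons, and O6 carries no group. C9 bears one hydrogen and the group that varies, which therefore sits directly on a reacting atom. The four reactants are `[CH2:2]1[CH2:3][C@H:9](C2CC2)[O:6]1` with a cyclopropyl group, `C[C@H:9]1[CH2:3][CH2:2][O:6]1` with a methyl group, `OC[C@H:9]1[CH2:3][CH2:2][O:6]1` with a hydroxymethyl group and `N#C[C@H:9]1[CH2:3][CH2:2][O:6]1` with a cyano group. In all four, the atom bound to C9 is a carbon, and what that carbon carries divides the members. In the methyl and hydroxymethyl members it is an open-chain saturated carbon, and in the hydroxymethyl member it bears a hydroxyl group. In the cyclopropyl member it belongs to a three-membered ring. In the cyano member it is triple-bonded to nitrogen.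

The reaction has one form throughout. For the cyclopropyl member it reads `C1CC1[C@@H:9]1[O:6][CH2:2][CH2:3]1>>C1CC1[CH:9]=[O:6].[CH2:2]=[CH2:3]`. Two bonds break, C9-C3 and C2-O6. C3-C2 rises to a double bond, which gives ethylene, and C9-O6 rises to a double bond, which gives the aldehyde with the varied group on its carbon. At the transition state of every member, the reacting atoms form a ring of four atoms.

The forecaster reasoned that the group on C9 would act on a half-formed radical centre there and on the developing carbonyl. It reasoned that the cyano group would stabilise such a centre best through delocalisation into its triple bond and would give the lowest barrier. The cyclopropyl group should come next through overlap of its ring bonds with the developing orbital on C9. The hydroxymethyl group was thought to offer weak stabilisation and should be a little better than the methyl group. The methyl group should stabilise least and should have the highest barrier.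

For the climb itself, energies are given in electronic energy at ωB97M-V/def2-TZVP//B3LYP-D3(BJ)/def2-SVP in the gas phase, unless something else is named, and a barrier is counted from the minimum at the reactant end of the path. As to the sequence in the calculation, the blind forecast that the barriers would rise in the order the cyano member, the cyclopropyl member, the hydroxymethyl member and the methyl member does not hold: in rising order of the barrier in electronic energy above the minimum at the reactant end of the path at ωB97M-V/def2-TZVP//B3LYP-D3(BJ)/def2-SVP in the gas phase: the cyclopropyl member, 63.6 kcal/mol, and the hydroxymethyl member, 64.6 kcal/mol, about the same; the methyl member, 66.2 kcal/mol; the cyano member, 68.9 kcal/mol. The calculation finds a range of 5.3 kcal/mol between the lowest and the highest value of the barrier in electronic energy above the minimum at the reactant end of the path at ωB97M-V/def2-TZVP//B3LYP-D3(BJ)/def2-SVP in the gas phase in the series.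

The energy of each member's products relative to its reactant comes next. In the calculation, in rising order of the reaction energy in electronic energy between the minima at the two ends of the path at ωB97M-V/def2-TZVP//B3LYP-D3(BJ)/def2-SVP in the gas phase: the cyclopropyl member, 4.5 kcal/mol; the methyl member, 6.4 kcal/mol, and the hydroxymethyl member, 7.3 kcal/mol, about the same; the cyano member, 12.8 kcal/mol. Does the reaction energy go along with the barrier here?

Among the four members, in every pair that differs in both, the lower barrier in electronic energy above the minimum at the reactant end of the path at ωB97M-V/def2-TZVP//B3LYP-D3(BJ)/def2-SVP in the gas phase goes with the lower reaction energy between the minima at the two ends of the path; in one further pair the barrier differs though the reaction energy does not.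

Next comes the length of C2-O6 at the transition state. In the optimised structures, in rising order of the length of C2-O6 at the transition state: the cyclopropyl member, 1.98 Å, and the methyl member, 1.99 Å, about the same; the hydroxymethyl member, 2.06 Å; the cyano member, 2.13 Å. For the progress of that bond, bond orders are Wiberg bond orders in the IAO basis, at B3LYP-D3(BJ)/def2-SVP. Turning from length to bond order, in rising order of the share of its change in bond order that C2-O6 has made at the transition state: the methyl member, 60%, and the cyclopropyl member, 61%, and the cyano member, 62%, about the same; the hydroxymethyl member, 68%.

The same question goes to C9-C3. Here C9-C3 stands at 57% of its change in bond order at the transition state of the cyclopropyl member, and C9-C3 stands at 57% of its change in bond order at the transition state of the methyl member. For the remaining two groups, C9-C3 stands at 53% of its change in bond order at the transition state of the hydroxymethyl member, and C9-C3 stands at 49% of its change in bond order at the transition state of the cyano member. Taking C2-O6 and C9-C3 as a pair, on average the two breaking bonds stand at 59% of their change in bond order at the transition state of the cyclopropyl member, and on average the two breaking bonds stand at 58% of their change in bond order at the transition state of the methyl member. For the same pair, on average the two breaking bonds stand at 60% of their change in bond order at the transition state of the hydroxymethyl member, and on average the two breaking bonds stand at 55% of their change in bond order at the transition state of the cyano member.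

How evenly do the two bonds change in each member? In rising order of the synchronicity at the transition state: the hydroxymethyl member, 0.87, and the cyano member, 0.88, about the same; the cyclopropyl member, 0.96, and the methyl member, 0.97, about the same. Two members can be stated bond against bond: at the transition state of the methyl member, C2-O6 and C9-C3 are about equally far along, and at the transition state of the cyclopropyl member, C2-O6 and C9-C3 are about equally far along.

Where on the path does each transition state stand? In the calculation, the transition state of the cyclopropyl member is central, and the transition state of the methyl member is central. Of the other two, the transition state of the cyano member is central, and the transition state of the hydroxymethyl member is late.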